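Which groups sit at the reacting atoms of `C=[C:1](/[CH:5]=[CH:7]\C)[NH:2]N>>C=[C:1]1[CH-:5][C@@H:7](C)[N@H+:2]1N`? A terminal amino group and one hydrogen sit on the nitrogen N2, a methylene group on C1, and a methyl group on C7. Sorted by what happens to the bonds, this step stands with steps that start from one molecule, from a public data set, recomputed alike, in which likewise a carbon-nitrogen bond forms and a carbon-carbon double bond becomes a single bond. The sorting looks at the changing bonds and at which of them share an atom, at nothing beyond in the molecule; the members hold up to 10 non-hydrogen atoms.

What is the reactant? It is an open-chain hydrazine whose nitrogen N2 is bonded to C1. Two carbon-carbon double bonds stand in its chain: one joins C1 to the methylene carbon, the other is C5-C7. They form a diene, with C1 and C5 as its inner carbons and C7 as the end that bears the methyl group.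

Which bonds change between these atoms? N2-C7 forms, joining the nitrogen to the methyl-bearing end of the diene. C5-C7 drops to a single bond.

What is new in the product? The product holds a four-membered ring of three carbons and one nitrogen. The ring nitrogen N2 now bears a formal positive charge beside its hydrogen and amino group, C5 bears a formal negative charge and one hydrogen, and C7 is a stereocentre with its hydrogen and methyl group.

Counted from the minimum at the reactant end of the path: electronic energies, gas phase, geometries from B3LYP-D3(BJ)/def2-SVP throughout. 67.5 kcal/mol at M06-2X/def2-TZVP, 66.1 kcal/mol at ωB97M-V/def2-TZVP: this step's barrier moves by -1.4 kcal/mol between the two. Among the 96 steps of its class computed alike the median move is -1.2 kcal/mol; between -2.0 kcal/mol and 0.0 kcal/mol lie eight of ten: this step lies inside that span. For a next step of this class computed alike, add the class's median to its barrier at M06-2X/def2-TZVP and allow 1.2 kcal/mol either way for the barrier at ωB97M-V/def2-TZVP: it held in eight of ten or more of these steps. Taken as it is, this step's barrier at M06-2X/def2-TZVP misses the one at ωB97M-V/def2-TZVP by 1.4 kcal/mol; adding the median gives 66.3 kcal/mol and leaves 0.2 kcal/mol: within the allowance. The 96 steps counted include this step.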